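Question: how does the barrier of the fragmentation `[H]/N=[C:4](/[N:2]=[C:7](\[CH:3]=C)[NH2:6])[N:9](C)C>>C=[CH:3][N:9](C)C.N=[C:4]=[N:2][C-:7]=[NH2+:6]` differ among the levels applied to it, when the structures come from one optimisation?

Start from the reactant `[H]/N=[C:4](/[N:2]=[C:7](\[CH:3]=C)[NH2:6])[N:9](C)C`. C4 carries an imino group, the dimethylamino nitrogen N9 and the bridging nitrogen N2. N2 is doubly bonded to C7, and C7 bears the amino nitrogen N6 and the vinyl carbon C3. The products are `C=[CH:3][N:9](C)C` and `N=[C:4]=[N:2][C-:7]=[NH2+:6]`. In the enamine, C3 sits on N9, so N9-C3 forms. The vinyl group leaves its old carbon, so C7-C3 breaks, and the dimethylamino group leaves the guanidine carbon, so N9-C4 breaks. In the other fragment, C4-N2 rises to a double bond, C7-N2 drops to a single bond, and C7-N6 rises to a double bond, which leaves a formal negative charge on C7 and a formal positive charge on N6. At the saddle point five of the six labelled atoms form a ring, and one changing bond lies outside that ring.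

The saddle point and the minima on both sides were optimised at B3LYP-D3(BJ)/def2-SVP; every other level is a single point on those structures. What does the dispersion term do to the barrier? What does the other level do to it? How high is the barrier at each?

On conventions, what follows is electronic energy at B3LYP-D3(BJ)/def2-SVP in the gas phase wherever nothing else is named, with each barrier counted from the minimum at the reactant end of the path.

Shifts come before absolute values. For the dispersion term, at B3LYP-D3(BJ)/def2-SVP, in electronic energy, the D3(BJ) dispersion term lowers the barrier, counted from the minimum at the reactant end of the path, by 3.5 kcal/mol. For the remaining level, set against B3LYP-D3(BJ)/def2-SVP, ωB97M-V/def2-TZVP//B3LYP-D3(BJ)/def2-SVP moves the barrier, counted from the minimum at the reactant end of the path, by 0.6 kcal/mol, which counts as about the same, both in electronic energy in the gas phase.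

As for the barriers themselves, keeping the structures of the saddle point and of the minima on both sides as B3LYP-D3(BJ)/def2-SVP gave them, the barrier in electronic energy above the minimum at the reactant end of the path in the gas phase is 76.5 kcal/mol at B3LYP-D3(BJ)/def2-SVP, 80.0 kcal/mol at B3LYP/def2-SVP and 77.0 kcal/mol at ωB97M-V/def2-TZVP.

For the fragmentation as a whole, the geometry's own level yields a reaction energy in electronic energy between the minima at the two ends of the path at B3LYP-D3(BJ)/def2-SVP in the gas phase that comes to 51.5 kcal/mol. Leaving the dispersion term out yields a reaction energy in electronic energy between the minima at the two ends of the path at B3LYP/def2-SVP//B3LYP-D3(BJ)/def2-SVP in the gas phase that comes to 51.2 kcal/mol. The third level yields a reaction energy in electronic energy between the minima at the two ends of the path at ωB97M-V/def2-TZVP//B3LYP-D3(BJ)/def2-SVP in the gas phase that comes to 53.5 kcal/mol.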